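Which bonds change, and between which atoms, in the step `C[S@@+:9]([CH2-:7])[CH2:5][CH:4](C1CC1)C1CC1>>C[S:9][CH3:7].C1CC1[C:4](C1CC1)=[CH2:5]`? H4-C7 has to be made, and H4-C4 and C5-S9 have to be broken. The step drawn here, read from left to right, is an alpha',beta elimination of a free sulfonium ylide over five centres, the ylide carbon taking the beta hydrogen, giving an alkene and a sulfide. The reactant, `[CH2-:7][S@+:9](C)[CH2:5][CH:4](C1CC1)C1CC1`, has a sulfur centre, S9, that carries a formal positive charge and three carbon groups: a methyl group, the methylene carbon C7 and the methylene carbon C5. C7 is bonded to S9 and two hydrogens, and it carries the formal negative charge. C5 joins S9 to C4, a tertiary carbon that bears H4 and two cyclopropyl groups, each a three-membered ring attached through one of its carbons. H4 is the sole hydrogen on C4. Along the bonds of the reactant, C7 and H4 are linked through S9, C5 and C4. Two molecules result, and neither carries a formal charge. In `C[S:9][CH3:7]`, dimethyl sulfide, the new H4-C7 bond makes C7 a methyl carbon, and S9 bears two methyl groups. In `[CH2:5]=[C:4](C1CC1)C1CC1`, C4-C5 rises to a double bond, with C4 bearing the two cyclopropyl groups and C5 a methylene end. Both barriers start from the reactant at its lowest located minimum; B3LYP-D3(BJ)/def2-SVP is the level of geometries, harmonic frequencies and energies alike; the gas is ideal, 1 atm, 298.15 K; in this class one molecule passes through the saddle point. A free energy of activation holds more than the electronic barrier: the changes in zero-point energy and thermal enthalpy, and the entropy change times minus the temperature. This step's barrier goes from 10.7 kcal/mol in electronic energy to 9.2 kcal/mol in free energy: by -1.5 kcal/mol. Among 62 steps of this class the correction runs from -2.4 kcal/mol to -1.3 kcal/mol in four cases of five, with -1.9 kcal/mol as its median; the step told here lies inside that range. To estimate a further step of this class, take 1.9 kcal/mol off its electronic barrier and expect to be within 0.6 kcal/mol, as for at least four in five counted steps. For this step the median correction gives 8.8 kcal/mol, the computed barrier 9.2 kcal/mol: a gap of 0.4 kcal/mol, inside the margin. With the geometries unchanged, a better level, ωB97M-V/def2-TZVP, gives this step an electronic barrier of 20.0 kcal/mol.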